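`[CH:8]#[N+:6][S-:5].C[CH:4]=[O:9]`

Student: What does swapping the hydrogen on C8 for a cyanomethyl group do to this ring closure?

Tutor: Begin with the drawing, `[CH:8]#[N+:6][S-:5].C[CH:4]=[O:9]>>C[C@@H:4]1[S:5][N:6]=[CH:8][O:9]1`. In the hydrogen member, the chain `[CH:8]#[N+:6][S-:5]` has C8 triply bonded to N6 and N6 bonded to S5, with a formal positive charge on N6 and a formal negative charge on S5. C8 carries one hydrogen. Its partner `C[CH:4]=[O:9]` has C4 double-bonded to O9, with a methyl group on C4. In the cyanomethyl member, `N#CC[C:8]#[N+:6][S-:5]` takes the place of the chain, and the partner stays as it was. The one change stands on C8, where the cyanomethyl group replaces the hydrogen.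

Now read off what must happen. Two bonds form, C8-O9 and S5-C4, and O9-C4 drops to a single bond. C8-N6 is drawn as a double bond in the product, which is a five-membered ring. The group therefore sits directly on an atom that gains a bond, while S5 stands two bonds away from C8 along the chain.

That leaves three things to ask. How high is the barrier in each member? What do the two new bonds look like at each transition state? And where does each step end?

For the energies, energies are given in electronic energy at ωB97M-V/def2-TZVP//B3LYP-D3(BJ)/def2-SVP in the gas phase, unless something else is named, and a barrier is counted from the separated molecules. On the barrier itself, from the hydrogen member to the cyanomethyl member the barrier in electronic energy above the separated molecules at ωB97M-V/def2-TZVP//B3LYP-D3(BJ)/def2-SVP in the gas phase goes down by 4.3 kcal/mol, from 6.2 kcal/mol to 1.9 kcal/mol.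

Now take the transition states, where the bond orders are of Wiberg's kind, in the IAO basis, at B3LYP-D3(BJ)/def2-SVP. The group stands on C8, and the bond to look at next is C8-O9. The optimised structures show lengths of 1.95 Å for C8-O9 and 2.64 Å for S5-C4 at the transition state of the hydrogen member, and lengths of 1.96 Å for C8-O9 and 2.60 Å for S5-C4 at the transition state of the cyanomethyl member. Setting the two side by side, the two members are about the same in the C8-O9 distance, the share of its change in bond order that C8-O9 has made and the share of its change in bond order that S5-C4 has made, all at the transition state.

What about the bond at the other end of the chain? In the calculation, S5-C4 at the transition state of the hydrogen member, 2.64 Å, is longer than that bond at the transition state of the cyanomethyl member, 2.60 Å. As for the position of the saddle point along the path, the transition state is early in both members.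

Where does each step end? Both close the ring, and the reaction energy in electronic energy between the separate, relaxed molecules of the two sides at ωB97M-V/def2-TZVP//B3LYP-D3(BJ)/def2-SVP in the gas phase for the hydrogen member, -42.4 kcal/mol, is higher than that for the cyanomethyl member, -47.5 kcal/mol.

Finally, turn to the level of the geometries, where the barrier in electronic energy above the separated molecules at B3LYP-D3(BJ)/def2-SVP in the gas phase for the hydrogen member, 3.8 kcal/mol, is higher than that for the cyanomethyl member, -0.2 kcal/mol.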